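Student: What happens, bond by bond, when this sulfenic acid meets this alkyne?

Tutor: Let us begin with what the drawing itself tells us. The two partners are `C[C:2]#[CH:9]` and `COC(OC)[S:5][OH:4]`. In the alkyne, C2 carries the methyl group and C9 carries a hydrogen, and these two carbons share the triple bond. In the other partner, S5 has two neighbours: O4, which carries H4, and a carbon bearing two methoxy groups and a hydrogen.

Now put the two sides next to each other: `C[C:2]#[CH:9].COC(OC)[S:5][OH:4]>>COC(OC)[S@@:5]([C:2](C)=[CH2:9])=[O:4]`. On the right, S5 is bonded to C2 and doubly bonded to O4, and the former H4 sits on C9, which keeps its own hydrogen. C2 holds its methyl group and is doubly bonded to C9.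

The step drawn here, read from left to right, is a syn addition of a sulfenic acid to an alkyne over five centres, giving the vinyl sulfoxide.

Reading the two sides against each other, C9-H4 forms, C2-S5 forms, and O4-H4 breaks. That makes three bonds to follow along the path, and H4 is the atom shared by two of them. We need two conventions for the walk. The setting, unless another is named: electronic energy, B3LYP-D3(BJ)/def2-SVP, the gas phase, with a barrier measured from the complex of the two partners. As for the bonds, by bond order is meant the Wiberg bond order in the IAO basis, by charge the IAO charge.

Look at H4, held by O4, and at the pair S5 and C2: 1% of the way along the stretch of the path in which the bonds change, the electronic energy at B3LYP-D3(BJ)/def2-SVP in the gas phase lies 7.9 kcal/mol above the complex of the two partners; C9-H4 measures 1.86 Å (bond order 0.08), C2-S5 measures 2.84 Å (0.05), O4-H4 measures 0.99 Å (0.78).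

Where along the stretch does the transition state lie? 47% of the stretch of the path in which the bonds change lies before the transition state. What do the three changing bonds look like at that saddle point? 47% of the way along the stretch of the path in which the bonds change, the electronic energy at B3LYP-D3(BJ)/def2-SVP in the gas phase lies 18.3 kcal/mol above the complex of the two partners; C9-H4 measures 1.43 Å (bond order 0.38), C2-S5 measures 2.41 Å (0.36), O4-H4 measures 1.17 Å (0.50). The climb to this saddle point comes out as an 18.3 kcal/mol barrier at B3LYP-D3(BJ)/def2-SVP in the gas phase, in electronic energy, above the complex of the two partners. Beside it stands a 23.0 kcal/mol barrier at ωB97M-V/def2-TZVP//B3LYP-D3(BJ)/def2-SVP in the gas phase, in electronic energy, above the complex of the two partners. How does that position read when we judge it by the bonds? Judged by how far the bond changes have come, the transition state is early. The path runs in one stage.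

Now the hydrogen. Does O4-H4 let go of H4 before C9-H4 takes hold, or do the two change as one? Along the path O4-H4 and C9-H4 change together. And how do those two compare at the transition state? O4-H4 and C9-H4 are about equally far along at the transition state. By what point of the stretch has each come through the middle of its change? O4-H4 has made half of its change by 50% of the stretch of the path in which the bonds change; C9-H4 has made half of its change by 50% of that stretch. And C2-S5, the new bond to sulfur? C2-S5 has made half of its change by 52% of that stretch.

Now look once more at H4 and at the pair S5 and C2: 98% of the way along the stretch of the path in which the bonds change, the electronic energy at B3LYP-D3(BJ)/def2-SVP in the gas phase lies 9.8 kcal/mol below the complex of the two partners; C9-H4 measures 1.10 Å (bond order 0.89), C2-S5 measures 2.00 Å (0.78), O4-H4 measures 1.98 Å (0.05).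

From the point at 98% of that stretch the energy has 6.0 kcal/mol yet to fall to the minimum at the product end of the path. The step comes with a -15.8 kcal/mol reaction energy at B3LYP-D3(BJ)/def2-SVP in the gas phase, in electronic energy, between the minima at the two ends of the path.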